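Bonds to track in `O=[c:1]1[o:3][c:8](-c2ccc(C3CCC3)o2)[n:4][s:9]1>>O=[C:1]=[O:3].c1cc([C:8]#[N+:4][S-:9])oc1C1CCC1`: C8-O3 and S9-C1 are the two that break. The step drawn here, read from left to right, is a loss of carbon dioxide from a 1,3,4-oxathiazol-2-one to a nitrile sulfide.

Notes to self on what each side is. The left side is one molecule, `O=[c:1]1[o:3][c:8](-c2ccc(C3CCC3)o2)[n:4][s:9]1`; the right side is two, carbon dioxide `O=[C:1]=[O:3]` and the nitrile sulfide `[S-:9][N+:4]#[C:8]c1ccc(C2CCC2)o1`. The core of the reactant is a ring of five atoms: two carbons, one oxygen, one nitrogen and one sulfur. Going round from the carbonyl carbon, the order is C1, O3, C8, N4, S9, and back to C1. C1 carries the carbonyl oxygen outside the ring and has O3 and S9 as its ring neighbours. C8 bears the one substituent on the ring, a furan ring, attached through a furan carbon next to the furan oxygen. The other carbon next to that oxygen carries a cyclobutyl group.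

Now the right side. No new bond joins atoms that were apart on the left. Once C8-O3 is gone, O3 belongs to the carbon dioxide, which is C1 flanked by O3 and the old carbonyl oxygen, and C1-O3 rises to a double bond. Once S9-C1 is gone, S9 is a terminal atom attached to N4, with a formal negative charge. C8-N4 is drawn as a triple bond in the nitrile sulfide, and N4 has a formal positive charge. Read from the substituted end, that product runs furan ring, C8, N4, S9, and it is neutral overall.

The comparison is of electronic energies in the gas phase; by reaction energy is meant the difference between the separate, relaxed molecules of the two sides; the geometries come from B3LYP-D3(BJ)/def2-SVP and stay the same at both levels. At B3LYP/def2-SVP this step's reaction energy is 8.7 kcal/mol; at B3LYP-D3(BJ)/def2-SVP it is 13.3 kcal/mol, a shift of +4.6 kcal/mol. Among the 261 steps counted for this class, the same change of level shifts the reaction energy by +4.8 kcal/mol in the median, by +4.5 kcal/mol to +5.3 kcal/mol in eight of ten; this step, one of those counted, lies inside that span. Given a further step of the class, its reaction energy at B3LYP/def2-SVP plus 4.8 kcal/mol stands for the one at B3LYP-D3(BJ)/def2-SVP, with a margin of 0.5 kcal/mol, as far as that span reaches from the median; the margin tells how well the one level can stand in for the other in this class, not how accurate either is. Applied to this step, the rule turns 8.7 kcal/mol into 13.5 kcal/mol (plus 4.8 kcal/mol), where B3LYP-D3(BJ)/def2-SVP gives 13.3 kcal/mol, a gap of 0.2 kcal/mol, inside the margin.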